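Which bonds have to be made and broken in `C/[N:1]=[N+:6](\C)[N-:2]C(=O)C(F)(F)F.C/[CH:5]=[CH:4]/C>>C[N:1]1[N:6](C)[N:2](C(=O)C(F)(F)F)[C@@H:4](C)[C@@H:5]1C`? Read from left to right, N1-C5 forms and N2-C4 forms. N1-N6, drawn double, drops to a single bond, and C5-C4, also drawn double, drops to a single bond. N6 carries the formal positive charge and N2 the formal negative charge on the left, and the molecule on the right bears no formal charges. The product is a ring of five atoms, three of them nitrogen and two of them carbon. The step drawn here, read from left to right, is a 1,3-dipolar cycloaddition of an azimine to an alkene.

What has to be known next is the height of the saddle point between the two ends of the path. Above what is that height counted? How far does the answer depend on the method, and how far on the medium? A number needs its stated terms: what follows is electronic energy at ωB97M-V/def2-TZVP on geometries from B3LYP-D3(BJ)/def2-SVP in the gas phase wherever nothing else is named, with each barrier counted from the separated molecules. On those terms the saddle point stands at a 14.7 kcal/mol barrier in electronic energy above the separated molecules at ωB97M-V/def2-TZVP//B3LYP-D3(BJ)/def2-SVP in the gas phase.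

A sceptic asks next about the zero. Two partners have two possible starting points, the separated molecules and the complex they form. The same saddle point carries a 21.6 kcal/mol barrier in electronic energy above the complex of the two partners at ωB97M-V/def2-TZVP//B3LYP-D3(BJ)/def2-SVP in the gas phase.

How far apart do the two zeros lie on the level that supplied the geometries? Counted from the complex of the two partners the barrier in electronic energy at B3LYP-D3(BJ)/def2-SVP in the gas phase is 9.2 kcal/mol higher than counted from the separated molecules. One caution: in a basis of this size each partner borrows the other's basis functions once the two are close, which lowers the complex and the transition state by a few kcal/mol against the separated molecules (basis-set superposition).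

What happens when the structures stay fixed and only the method changes? The barrier in electronic energy above the separated molecules in the gas phase, always with the saddle point and the minima on both sides as optimised at B3LYP-D3(BJ)/def2-SVP, comes to 5.7 kcal/mol at B3LYP-D3(BJ)/def2-SVP, 16.4 kcal/mol at B3LYP/6-31G(d), 12.8 kcal/mol at B3LYP-D3(BJ)/def2-TZVP, 11.5 kcal/mol at PBE0-D3(BJ)/def2-TZVP and 14.7 kcal/mol at ωB97M-V/def2-TZVP. Each alternative still has to be held against the level that supplied the structures, one at a time. In the first comparison, going from B3LYP-D3(BJ)/def2-SVP to B3LYP/6-31G(d)//B3LYP-D3(BJ)/def2-SVP, in electronic energy in the gas phase, raises the barrier, counted from the separated molecules, by 10.7 kcal/mol. In the second, going from B3LYP-D3(BJ)/def2-SVP to B3LYP-D3(BJ)/def2-TZVP//B3LYP-D3(BJ)/def2-SVP, in electronic energy in the gas phase, raises the barrier, counted from the separated molecules, by 7.1 kcal/mol. In the third, going from B3LYP-D3(BJ)/def2-SVP to PBE0-D3(BJ)/def2-TZVP//B3LYP-D3(BJ)/def2-SVP, in electronic energy in the gas phase, raises the barrier, counted from the separated molecules, by 5.8 kcal/mol.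

The medium is the last open question, and two solvents with two continuum models each are on hand. For the first solvent, going from the gas phase to a conductor-like polarizable continuum model of acetonitrile at B3LYP-D3(BJ)/def2-SVP, in electronic energy, raises the barrier, counted from the separated molecules, by 5.2 kcal/mol, and going from the gas phase to the SMD (solvation model based on density) continuum model of acetonitrile at B3LYP-D3(BJ)/def2-SVP, in electronic energy, raises the barrier, counted from the separated molecules, by 5.1 kcal/mol. For the second solvent, going from the gas phase to a conductor-like polarizable continuum model of toluene at B3LYP-D3(BJ)/def2-SVP, in electronic energy, raises the barrier, counted from the separated molecules, by 2.9 kcal/mol, and going from the gas phase to the SMD (solvation model based on density) continuum model of toluene at B3LYP-D3(BJ)/def2-SVP, in electronic energy, raises the barrier, counted from the separated molecules, by 2.3 kcal/mol.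

Where does the step lead once the ring is closed? The step has a reaction energy of -25.9 kcal/mol in electronic energy between the minima at the two ends of the path at B3LYP-D3(BJ)/def2-SVP in the gas phase. It also has a reaction energy of -28.2 kcal/mol in electronic energy between the minima at the two ends of the path at ωB97M-V/def2-TZVP//B3LYP-D3(BJ)/def2-SVP in the gas phase.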